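`O=[C:6]1[CH:2]=[C:9](F)[C@@H:4]1F>>O=[C:6]=[CH:2]/[C:9](F)=[CH:4]\F`

`O=[C:6]1[CH:2]=[C:9](c2ccncc2)[C@@H:4]1F>>O=[C:6]=[CH:2]/[C:9](c1ccncc1)=[CH:4]\F`

As drawn, from left to right, either reaction is an electrocyclic ring opening of a cyclobutenone to a vinylketene.

The single change between the two structures is the group on C9: a fluorine atom in the fluoro member and, in the 4-pyridyl member, a 4-pyridyl ring bound through the carbon opposite its nitrogen. Everything else is drawn alike. Each reactant is a four-membered ring of the carbon atoms C6, C2, C9 and C4. C6 is the carbonyl carbon, C2 bears one hydrogen and a double bond to C9, and C4 bears one hydrogen and a fluorine atom and is a stereocentre. In both members C6-C4 breaks and the ring opens; no bond forms between two unbonded atoms. In the same step C6-C2 rises to a double bond, C9-C4 rises to a double bond, and C2-C9 drops to a single bond. The varied group sits on an atom outside the breaking bond: C9 is next to C4, one end of C6-C4, and is itself an end of C9-C4 and of C2-C9. The products are open-chain vinylketenes: a ketene unit of the oxygen, C6 and C2, joined to an alkene unit of C9 and C4 that carries the varied group on C9 and the fluorine atom on C4.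

For either member a barrier is the height above the reactant at its lowest located minimum; all barriers here are electronic energies from one level, B3LYP-D3(BJ)/def2-SVP; both media use one set of geometries, optimised in the gas phase; gaps of 1.0 kcal/mol or less are left uncalled. For the fluoro member the barrier in the gas phase is 29.6 kcal/mol, for the 4-pyridyl member it is 33.8 kcal/mol: the fluoro member has the lower barrier, by 4.2 kcal/mol. In a conductor-like polarizable continuum model of acetonitrile the barrier is 31.5 kcal/mol for the fluoro member and 35.2 kcal/mol for the 4-pyridyl member; the gap is 3.7 kcal/mol, and the lower barrier is the fluoro member's. Set against the gas phase, the conductor-like model of acetonitrile moves the fluoro member's barrier by +1.9 kcal/mol and the 4-pyridyl member's by +1.4 kcal/mol; the gap, the 4-pyridyl member's barrier less the fluoro member's, goes from +4.2 kcal/mol to +3.7 kcal/mol: a move of 0.5 kcal/mol. With 350 pairs of 307 reactions of this class counted, barriers move by 1.4 kcal/mol in the median, gaps by 0.4 kcal/mol, each taken without its sign; in eight of ten pairs the gap moves by 0.7 kcal/mol at most; 237 of the pairs have a gap that is called in the gas phase: in the conductor-like model of acetonitrile the order is kept in 213 of these, turned round in none and too close to call in 24; this pair is one of those counted. When a further pair of the class is taken up, the gap in the gas phase carries over to the conductor-like model of acetonitrile as it is, within 0.7 kcal/mol in eight cases of ten; against a gap's 0.4 kcal/mol, a barrier's own median move is 1.4 kcal/mol: twice as much or more; what is counted is what the change of medium does to a pair's gap, not the error of the continuum model. Here the gap moves by 0.5 kcal/mol, which is within the allowance of 0.7 kcal/mol; the pair's order holds: the fluoro member has the lower barrier in the gas phase and in the conductor-like model of acetonitrile.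

How often such an estimate holds was counted on some computed cases of the class; for further cases it may hold less often.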